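The question is how high the barrier is for `c1cc2c(ccc[n:3]2)n1C1=C(c2c[nH]c3ccccc32)C(NC1=O)=O.C([CH2:5][Br:4])=C>>N1C(=O)C(=C(n2c3ccc[n+:3](c3cc2)[CH2:5]C=C)C1=O)c1c2ccccc2[nH]c1.[Br-:4]`, and how long N3-C5 and C5-Br4 are at the saddle point.

The forecaster's first thought on seeing the structures was that two neutral molecules would give a ring cation and a bromide anion. It reasoned that the lone pair of N3 would attack C5 from the back while bromide left. It reasoned that the bond changes and the attraction within the ion pair would have to carry the charge separation, which should make that separation the main cost. The allyl group should lower the barrier because the vinyl π system would overlap with the partly empty orbital at C5. The forecaster judged bromide a good leaving group and C5 an open primary carbon. The forecaster thought N3 fairly electron rich because the fused pyrrole ring would donate density into the pyridine ring. The electron-poor maleimide on the pyrrole nitrogen should withdraw some of this. The forecaster assumed that dispersion attraction from the large substrate would pull the barrier down further.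

For the geometry, the forecaster reasoned that bromide would have to be pulled far from C5 before the charge-separated structure became favourable. The forecaster expected the forming N3-C5 bond to be longer than the final bond. Allylic stabilisation should allow a slightly looser transition state.

In kind, the step is a displacement of halide from an alkyl halide by the ring nitrogen of a pyridine-type ring.

The origin of energies and structures is a neural network potential, OrbMol v2.

Barriers count from the isolated molecules, in gas-phase electronic energy, unless said otherwise.

The calculation arrives at a barrier that comes to 24.5 kcal/mol. The blind forecast of 19.0 kcal/mol for the barrier lies 5.5 kcal/mol under the calculated value. The barrier belongs to one initial conformer.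

Next come the two bonds. GFN2-xTB supplied both the charges and the Wiberg bond orders. The saddle point carries an N3-C5 bond order of 0.41 at the saddle point and a C5-Br4 bond order of 0.39. As for the two reactants, the substrate has given up charge at the transition state, and the allyl bromide has taken up charge at the saddle point.

In the drawn structures, N3 is the ring nitrogen of the pyridine-type ring and C5 is the carbon bearing Br4. N3-C5 forms in this step. The product has N3-C5 measuring 1.47 Å at the end of the path, and the computed saddle point has N3-C5 at 1.93 Å at the saddle point. The forecast of 2.02 Å for N3-C5 is 0.09 Å longer than the calculated value.

C5-Br4 breaks in this step. The allyl bromide side shows C5-Br4 at 1.96 Å at the reactant end, and the saddle point shows C5-Br4 of length 2.56 Å in the transition state. The forecast of 2.55 Å for C5-Br4 is 0.01 Å shorter than the calculated value. The potential was built to copy ωB97M-V in def2-TZVPD.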